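Student: What happens to the atoms in `CC/[N:2]=[N+:4](\C)[N-:1]C(C)=O.C[CH:9]=[CH2:5]>>CC[N:2]1[N:4](C)[N:1](C(C)=O)[C@@H:9](C)[CH2:5]1`, and how high is the barrier on the way?

Tutor: Start with the bonds that have to be made. Two bonds form, N2-C5 and N1-C9. N2-N4 drops to a single bond, and C5-C9 drops to a single bond.

Now read the two partners atom by atom. On the left stands `CC/[N:2]=[N+:4](\C)[N-:1]C(C)=O`, a chain of three nitrogens. N2 carries an ethyl group and is drawn double-bonded to N4. N4, the middle atom, carries a methyl group and the formal positive charge. N1 carries an acetyl group and the formal negative charge. The other partner is `C[CH:9]=[CH2:5]`: C5 is the methylene end of the double bond, and C9 carries the methyl group.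

So the two ends of the chain each take one alkene carbon: N2 joins C5, and N1 joins C9. The drawn product is `CC[N:2]1[N:4](C)[N:1](C(C)=O)[C@@H:9](C)[CH2:5]1`. This product holds a five-membered ring. The three nitrogens stand side by side in that ring, with the acetyl group on N1, the ethyl group on N2 and the methyl group on N4. Neither N1 nor N4 carries a formal charge there.

The step drawn here, read from left to right, is a 1,3-dipolar cycloaddition of an azimine to an alkene. The transition state treated here has the endo shape. Along the path the bonds change in one stage.

For the numbers to come, barriers are counted from the complex of the two partners; unless something else is named they are given in electronic energy, in the gas phase, at B3LYP-D3(BJ)/def2-SVP. Also, bond orders are Wiberg bond orders in the IAO basis.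

Keep your eye on the pairs N2 and C5, N1 and C9, as we walk from the reactant end. 1% into the stretch of the path in which the bonds change, the electronic energy at B3LYP-D3(BJ)/def2-SVP in the gas phase stands at 5.1 kcal/mol above the complex of the two partners; N2-C5 is 2.70 Å long (bond order 0.05), N1-C9 is 2.67 Å long (0.05).

Where does the transition state lie? The transition state comes at 53% of the stretch of the path in which the bonds change. Judged by how far the bond changes have come, the transition state is early.

How high is that saddle point? The climb comes out as a barrier of 14.9 kcal/mol in electronic energy above the complex of the two partners at B3LYP-D3(BJ)/def2-SVP in the gas phase. Beside it stands a barrier of 20.2 kcal/mol in electronic energy above the complex of the two partners at ωB97M-V/def2-TZVP//B3LYP-D3(BJ)/def2-SVP in the gas phase.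

Now turn to N2-C5 and N1-C9 once more, near the close of the stretch. 99% into the stretch of the path in which the bonds change, the electronic energy at B3LYP-D3(BJ)/def2-SVP in the gas phase stands at 18.9 kcal/mol below the complex of the two partners; N2-C5 is 1.52 Å long (bond order 0.96), N1-C9 is 1.61 Å long (0.88). At 99% of that stretch the path is not yet at its end: the energy there lies 11.3 kcal/mol above the minimum at the product end of the path. The step has a -30.2 kcal/mol reaction energy in electronic energy between the minima at the two ends of the path at B3LYP-D3(BJ)/def2-SVP in the gas phase.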